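Note to self, start from the drawing: `FC(F)[C:7]#[CH:5].C1CO[BH:2]O1>>FC(F)[C:7](=[CH2:5])[B:2]1OCCO1`. On the alkyne, C7 carries the difluoromethyl group and C5 is the terminal carbon with its own hydrogen. The other molecule is a five-membered ring of boron, two oxygens and two carbons. B2 carries H2 and both ring oxygens. In the product, C7 holds the boron ring beside the difluoromethyl group, and C5 is a methylene end that now has the former H2. Drawn bond changes: C7-B2 forms, C5-H2 forms, B2-H2 breaks, and C7-C5 goes from triple to double.

The step drawn here, read from left to right, is a hydroboration of an alkyne by a free monomeric borane, boron and hydrogen adding to one side over four centres.

What I want pinned down for later: how high is the barrier, from which point is it counted, and what happens to the number when the level or the medium is swapped on the same structures? Each barrier I quote needs its full description attached, so I write them out one by one.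

Convention for these notes: what follows is electronic energy at ωB97M-V/def2-TZVP on geometries from B3LYP-D3(BJ)/def2-SVP in the gas phase, with each barrier counted from the separated molecules, wherever nothing else is named. For this saddle point the calculation finds a barrier that comes to 35.2 kcal/mol in electronic energy above the separated molecules at ωB97M-V/def2-TZVP//B3LYP-D3(BJ)/def2-SVP in the gas phase.

The separated molecules are one possible zero. The two partners also form a complex, and that gives a second place to start the count. From there the same saddle point stands at a barrier that comes to 40.7 kcal/mol in electronic energy above the complex of the two partners at ωB97M-V/def2-TZVP//B3LYP-D3(BJ)/def2-SVP in the gas phase. How far apart do the two zeros lie? Counted from the complex of the two partners the barrier in electronic energy at B3LYP-D3(BJ)/def2-SVP in the gas phase is 8.0 kcal/mol higher than counted from the separated molecules. Keep basis-set superposition in mind: with a double-zeta basis, partners that sit close use each other's basis functions, so the complex and the saddle point both come out a few kcal/mol too low relative to the separated molecules.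

Now the level, with the structures held fixed. What does each one give? Level after level on the same structures (the saddle point and the minima on both sides, from B3LYP-D3(BJ)/def2-SVP), the barrier in electronic energy above the separated molecules in the gas phase reads 31.3 kcal/mol at B3LYP-D3(BJ)/def2-SVP, 39.0 kcal/mol at B3LYP/6-31G(d), 25.2 kcal/mol at PBE0-D3(BJ)/def2-SVP, 35.3 kcal/mol at ωB97X-D/6-311+G(d,p) and 35.2 kcal/mol at ωB97M-V/def2-TZVP.

One shift at a time, beginning with the first comparison: from B3LYP-D3(BJ)/def2-SVP to B3LYP/6-31G(d)//B3LYP-D3(BJ)/def2-SVP the barrier, counted from the separated molecules, rises by 7.7 kcal/mol; both barriers are in electronic energy in the gas phase. Next, from B3LYP-D3(BJ)/def2-SVP to PBE0-D3(BJ)/def2-SVP//B3LYP-D3(BJ)/def2-SVP the barrier, counted from the separated molecules, falls by 6.1 kcal/mol; both barriers are in electronic energy in the gas phase. The third comparison runs like this: from B3LYP-D3(BJ)/def2-SVP to ωB97X-D/6-311+G(d,p)//B3LYP-D3(BJ)/def2-SVP the barrier, counted from the separated molecules, rises by 4.0 kcal/mol; both barriers are in electronic energy in the gas phase.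

Last question on the barrier: does a continuum medium move it? Taking the media in turn, going from the gas phase to a conductor-like polarizable continuum model of acetonitrile at B3LYP-D3(BJ)/def2-SVP, in electronic energy, moves the barrier, counted from the separated molecules, by 0.4 kcal/mol: the two values count as about the same. Then going from the gas phase to the SMD (solvation model based on density) continuum model of acetonitrile at B3LYP-D3(BJ)/def2-SVP, in electronic energy, moves the barrier, counted from the separated molecules, by 0.7 kcal/mol: the two values count as about the same. Switching solvent, going from the gas phase to a conductor-like polarizable continuum model of toluene at B3LYP-D3(BJ)/def2-SVP, in electronic energy, moves the barrier, counted from the separated molecules, by 0.3 kcal/mol: the two values count as about the same. And with the remaining model, going from the gas phase to the SMD (solvation model based on density) continuum model of toluene at B3LYP-D3(BJ)/def2-SVP, in electronic energy, moves the barrier, counted from the separated molecules, by 0.4 kcal/mol: the two values count as about the same.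

Where does the step lead? The step shows a -51.0 kcal/mol reaction energy in electronic energy between the minima at the two ends of the path at B3LYP-D3(BJ)/def2-SVP in the gas phase. The calculation also gives a -49.9 kcal/mol reaction energy in electronic energy between the minima at the two ends of the path at ωB97M-V/def2-TZVP//B3LYP-D3(BJ)/def2-SVP in the gas phase.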